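In `C/[N+:1]([CH2-:4])=[CH:5]\C.CO[C:9]#[C:3]C>>CO[C:9]1=[C:3](C)[CH2:4][N:1](C)[C@H:5]1C`, methyl groups sit on N1, C5 and C3, a methoxy group sits on C9, and C4 is a methylene end that carries two hydrogens; C5 carries one hydrogen.

The step drawn here, read from left to right, is a 1,3-dipolar cycloaddition of an azomethine ylide to an alkyne.

What are the two molecules on the left? `[CH2-:4]/[N+:1](C)=[CH:5]/C` is the azomethine ylide. Its N1 bears a formal positive charge, its C4 bears a formal negative charge, and C5-N1 is drawn as a double bond. `C[C:3]#[C:9]OC` is the alkyne, with a triple bond C9-C3 whose two ends carry different groups.

What stands on the right? `CO[C:9]1=[C:3](C)[CH2:4][N:1](C)[C@H:5]1C` is one molecule with no formal charges, built on a ring of five atoms that holds N1. The methoxy group on its ring double bond makes it an enol ether.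

Which bonds are new, and which are gone? Two bonds form: C5-C9 and C4-C3. No bond breaks as drawn. C5-N1 drops to a single bond, and the triple bond C9-C3 gives way to a double bond.

Which end meets which? As drawn, the methyl-bearing C5 is bonded to the methoxy-bearing C9, and the methylene carbon C4 is bonded to C3. C5 is a stereocentre in the product, drawn with one configuration.

Throughout this class two molecules become one; the geometries, the harmonic frequencies and the energies all come from one level, B3LYP-D3(BJ)/def2-SVP in the gas phase; each reaction energy is the difference between the separate, relaxed molecules of the two sides: what the product side has, less what the reactant side has; 298.15 K, every species an ideal gas at 1 atm. A correction of +21.2 kcal/mol leads from this step's reaction energy of -94.6 kcal/mol in electronic energy to -73.4 kcal/mol in free energy. Two molecules end as one, so free motion has turned into vibration: the entropy term alone comes to +17.7 kcal/mol; beside the entropy term stands +3.5 kcal/mol of zero-point energy and thermal enthalpy. Over 22,021 computed steps of every class in which two molecules become one (up to 28 non-hydrogen atoms), the correction has a median of +18.1 kcal/mol, and four in five lie between +16.1 kcal/mol and +19.7 kcal/mol; so a step of no known class is estimated by its electronic reaction energy plus 18.1 kcal/mol, with 2.0 kcal/mol as the margin. That margin comes from the classes counted, most of them cycloadditions, and does not hold for every class: many steps that join two molecules add only about 15 kcal/mol. Set apart as this class, 482 counted steps show a median correction of +17.9 kcal/mol, with +16.3 kcal/mol to +19.5 kcal/mol for four in five; this step lies over that range. To estimate the reaction energy in free energy of a further step of this class, add 17.9 kcal/mol to its electronic reaction energy and allow 1.6 kcal/mol, that range's farthest reach from its median; such a margin covers the correction alone and says nothing of how accurate either reaction energy is. On this step, by the count of molecules alone, -94.6 kcal/mol plus 18.1 kcal/mol gives -76.5 kcal/mol, 3.1 kcal/mol from the computed -73.4 kcal/mol: outside the count's margin of 2.0 kcal/mol. Worked with the class's median, -94.6 kcal/mol plus 17.9 kcal/mol comes to -76.7 kcal/mol, 3.3 kcal/mol from the computed -73.4 kcal/mol, outside the class's margin of 1.6 kcal/mol; the nearer estimate is the coarser one.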